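The forecaster could see the structures, the bonds that change, the level, the medium and what was asked, and it could see no number of the calculation. The reaction as drawn is `C/[CH:5]=[CH:9]/[CH:1]=[CH:6]/Cl.Fc1cc(F)cc(C[CH:3]=[O:7])c1>>C[C@H:5]1[CH:9]=[CH:1][C@@H:6](Cl)[O:7][C@@H:3]1Cc1cc(F)cc(F)c1`. The step drawn here, read from left to right, is a hetero-Diels-Alder reaction of a diene with a heterodienophile. Partner A is `C/[CH:5]=[CH:9]/[CH:1]=[CH:6]/Cl`, which bears C1, C5, C6 and C9, and partner B is `[O:7]=[CH:3]Cc1cc(F)cc(F)c1`, which bears C3 and O7. In the drawing, C5 bears a methyl group, C6 a chlorine atom and C3 a difluorobenzyl group. Two bonds form, C5-C3 and C6-O7, and they close a six-membered ring of O7, C3, C5, C9, C1 and C6 in the product. C3-O7 drops to a single bond, C9-C1 rises to a double bond, and C5-C9 and C1-C6 drop to single bonds.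

The forecaster reasoned that partner B would act as an unactivated heterodienophile. It thought that neither the methyl group nor the chlorine would strongly raise the electron density of partner A. The forecaster argued that a carbonyl would be a poorer partner than an alkene, with a strong carbon-oxygen pi bond and a somewhat weak forming carbon-oxygen sigma bond. From these points the forecaster inferred how high the barrier of the uncatalysed thermal reaction should be. The two forming bonds were expected to be unequal. The forecaster reasoned that C5-C3 should form ahead of C6-O7, since C3 would be the electrophilic end of the carbonyl and C5 the nucleophilic terminus of partner A. The fragment over C9, C1 and C6 should then look like an allyl cation stabilised by the chlorine lone pairs, and O7 should carry negative charge as an emerging alkoxide. The forecaster reasoned that this zwitterion-like character should push the structure toward asynchrony, with C6-O7 still long. It concluded that the overall degree of bond formation would make the transition state central.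

The calculation locates a saddle point with a single imaginary frequency of 542i cm-1. The energies come next. The level is ωB97M-V/def2-TZVP//B3LYP-D3(BJ)/def2-SVP in the gas phase, the energies are given in electronic energy and a barrier is counted from the separated molecules, unless something else is named. The path computed for this step runs through the exo saddle point, though the endo one is lower in energy. The step as drawn has a reaction energy that comes to -32.9 kcal/mol in electronic energy between the separate, relaxed molecules of the two sides at ωB97M-V/def2-TZVP//B3LYP-D3(BJ)/def2-SVP in the gas phase. On the frontier orbitals of the two partners, the gap from the HOMO of partner A to the LUMO of partner B at B3LYP-D3(BJ)/def2-SVP, 5.1 eV, is smaller than the gap from the HOMO of partner B to the LUMO of partner A at B3LYP-D3(BJ)/def2-SVP, 5.9 eV. Reaching the saddle point costs both partners energy: the electronic distortion energy of partner A at B3LYP-D3(BJ)/def2-SVP in the gas phase, 28.0 kcal/mol, is larger than that of partner B, 16.5 kcal/mol. Against this cost stands an electronic interaction energy of -26.4 kcal/mol between the two distorted partners at the transition state at B3LYP-D3(BJ)/def2-SVP in the gas phase. The 28.0 kcal/mol of electronic energy to distort partner A, the 16.5 kcal/mol of electronic energy to distort partner B and the electronic interaction energy of -26.4 kcal/mol between them add up to the barrier of 18.1 kcal/mol in electronic energy above the separated molecules at B3LYP-D3(BJ)/def2-SVP in the gas phase. The reference figure for the step is a barrier that comes to 23.7 kcal/mol in electronic energy above the separated molecules at ωB97M-V/def2-TZVP//B3LYP-D3(BJ)/def2-SVP in the gas phase. The blind forecast of 29.0 kcal/mol for the barrier in electronic energy above the separated molecules at ωB97M-V/def2-TZVP//B3LYP-D3(BJ)/def2-SVP in the gas phase lies 5.3 kcal/mol over the calculated value.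

Now the geometry of the saddle point, bond by bond. The carbon-carbon contact has C5-C3 measuring 2.04 Å at the transition state, and the forecast of 2.05 Å for C5-C3 is 0.01 Å longer than the calculated value and counts as a hit. The contact at the oxygen end of the ring has C6-O7 measuring 2.01 Å, and the forecast of 2.45 Å for C6-O7 is 0.44 Å longer than the calculated value.

The electronic description of the same structure is the last question. The charges are IAO charges and the bond orders are of Wiberg's kind, in the IAO basis, at B3LYP-D3(BJ)/def2-SVP. Along the carbon chain of partner A the saddle point shows a bond order of 1.46 for C9-C1 at the transition state, a bond order of 1.36 for C5-C9 and a bond order of 1.39 for C1-C6. The carbonyl of partner B shows a bond order of 1.41 for C3-O7. The new ring bonds show a bond order of 0.48 for C5-C3 and a bond order of 0.35 for C6-O7. C5-C3 stands at 49% of its change in bond order, and C6-O7 stands at 34% of its change in bond order. The two forming bonds have made 42% of their change in bond order on average. The blind forecast that the transition state would be central holds: the saddle point is central.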